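Which bonds have to be made and broken, by label, in `CCOC(=O)/[CH:1]=[CH:6]/[CH2:8][S@@:4](C)=[O:3]>>CCOC(=O)[C@@H:1]([CH:6]=[CH2:8])[O:3][S:4]C`? As drawn, from left to right, this step is a [2,3]-sigmatropic rearrangement of an allylic sulfoxide or selenoxide (the Mislow-Evans type). C1-O3 is the bond to make and C8-S4 is the bond to break. Three other bonds change order in the same step: C6-C8 rises to a double bond, C1-C6 drops to a single bond, and S4-O3 drops to a single bond.

The reactant is an open chain with an ethyl ester group at one end. C1 carries that ester group and one hydrogen, and it is double-bonded to C6, which carries one hydrogen. This double bond is drawn trans, with the ester group and C8 on opposite sides. C8 is a methylene carbon joined to C6 and S4. S4 carries a methyl group, C8 and a double bond to O3, and it is drawn as a stereocentre. O3 is bonded to S4 alone, so it is the end of the chain that has to reach C1 through S4, C8 and C6. Neither molecule is drawn with a formal charge or with a ring. At the saddle point the reacting atoms C1, C6, C8, S4 and O3 form a ring of five atoms.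

New in the product are the C1-O3 bond and a vinyl group made of C6 and C8, with C8 as its terminal methylene. C1 is a stereocentre bearing the ester group, one hydrogen, O3 and that vinyl group, and O3 links C1 to S4, which keeps its methyl group.

Both barriers are electronic energies in the gas phase, counted from the reactant at its lowest located minimum, on geometries from B3LYP-D3(BJ)/def2-SVP. At B3LYP-D3(BJ)/def2-SVP this step's barrier is 12.6 kcal/mol, at B3LYP-D3(BJ)/def2-TZVP 20.4 kcal/mol: a move by +7.8 kcal/mol. In its class, 114 steps computed alike, the same change comes to +5.9 kcal/mol in the median and to between +2.4 kcal/mol and +7.3 kcal/mol in eight of ten: this step lies over the upper end of that span. For a next step of this class computed alike: add the class's median to the barrier at B3LYP-D3(BJ)/def2-SVP and allow for 3.5 kcal/mol: in eight of ten or more of these steps the sum lay that near the barrier at B3LYP-D3(BJ)/def2-TZVP. For this step the sum is 18.5 kcal/mol and the barrier at B3LYP-D3(BJ)/def2-TZVP 20.4 kcal/mol: 1.9 kcal/mol apart, within the allowance; that allowance is the span's longer side: a step can lie beyond the nearer end of the span and within the allowance; taken as it is, the barrier at B3LYP-D3(BJ)/def2-SVP misses that at B3LYP-D3(BJ)/def2-TZVP by 7.8 kcal/mol; this step is one of the 114 steps counted.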